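`Cl[c:2]1o[cH:6][cH:1][cH:9]1.CC(=O)/[CH:7]=[CH:3]/Cl`

Six atoms form the ring in which the bonds change: C2, C9, C1 and C6 from the ring of `Clc1ccco1`, then C7 and C3 from the alkene `CC(=O)/C=C/Cl`. Written out, the step is `Cl[c:2]1o[cH:6][cH:1][cH:9]1.CC(=O)/[CH:7]=[CH:3]/Cl>>CC(=O)[C@@H:7]1[C@@H:6]2O[C@@:2](Cl)([CH:9]=[CH:1]2)[C@H:3]1Cl`. Two bonds form, C2-C3 and C6-C7, and none breaks. Around the ring the other bonds shift: C2-C9 drops to a single bond, C1-C6 drops to a single bond, C3-C7 drops to a single bond, and C9-C1 rises to a double bond. The ring oxygen stays bonded to C2 and C6 and ends up as a bridge between them. The acetyl group stays on C7, and the chlorine of the alkene stays on C3.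

What changes from one member to the next? Only the group on C2; the alkene is the same in all four. That group sits directly on a reacting atom, at one end of the new bond C2-C3, while C6, at one end of the other new bond, carries a hydrogen in every member. The four starting rings are `Cl[c:2]1[cH:9][cH:1][cH:6]o1` for chloro, `CO[c:2]1[cH:9][cH:1][cH:6]o1` for methoxy, `Br[c:2]1[cH:9][cH:1][cH:6]o1` for bromo and `CC[c:2]1[cH:9][cH:1][cH:6]o1` for ethyl. The atom bonded to C2 sorts them: a halogen in chloro and bromo, an oxygen in methoxy, a carbon in ethyl. In each product C2 is bonded to four atoms: that atom of the group, the bridging oxygen, C3 and C9.

How high is the barrier for each group? In all that comes, barriers are counted from the separated molecules; unless something else is named they are given in electronic energy, in the gas phase, at ωB97M-V/def2-TZVP//B3LYP-D3(BJ)/def2-SVP. Computed this way, in rising order of the barrier in electronic energy above the separated molecules at ωB97M-V/def2-TZVP//B3LYP-D3(BJ)/def2-SVP in the gas phase: the ethyl member, 18.2 kcal/mol, and the methoxy member, 18.2 kcal/mol, about the same; the bromo member, 19.7 kcal/mol, and the chloro member, 19.8 kcal/mol, about the same. The four cover a range of 1.6 kcal/mol between the lowest and the highest value of the barrier in electronic energy above the separated molecules at ωB97M-V/def2-TZVP//B3LYP-D3(BJ)/def2-SVP in the gas phase in the series.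

What separates the two sides of each step in energy? The calculation gives a reaction energy of -16.0 kcal/mol in electronic energy between the separate, relaxed molecules of the two sides at ωB97M-V/def2-TZVP//B3LYP-D3(BJ)/def2-SVP in the gas phase for the chloro member. Beside that stands a reaction energy of -17.0 kcal/mol in electronic energy between the separate, relaxed molecules of the two sides at ωB97M-V/def2-TZVP//B3LYP-D3(BJ)/def2-SVP in the gas phase for the methoxy member. Then comes a reaction energy of -15.9 kcal/mol in electronic energy between the separate, relaxed molecules of the two sides at ωB97M-V/def2-TZVP//B3LYP-D3(BJ)/def2-SVP in the gas phase for the bromo member. The fourth value is a reaction energy of -15.0 kcal/mol in electronic energy between the separate, relaxed molecules of the two sides at ωB97M-V/def2-TZVP//B3LYP-D3(BJ)/def2-SVP in the gas phase for the ethyl member.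

What does the saddle point look like? Two readings are needed there: the distances of the new bonds and the charges on the reacting atoms. Here charges are IAO charges and bond orders are Wiberg bond orders in the IAO basis, at B3LYP-D3(BJ)/def2-SVP. Along the path, the transition state is central in all four members. For the new bond at the group, in rising order of the length of C2-C3 at the transition state: the ethyl member, 1.97 Å; the bromo member, 2.01 Å, and the chloro member, 2.01 Å, and the methoxy member, 2.04 Å, about the same. For the new bond at the hydrogen-bearing carbon, in rising order of the length of C6-C7 at the transition state: the methoxy member, 2.21 Å; the chloro member, 2.27 Å, and the bromo member, 2.28 Å, about the same; the ethyl member, 2.32 Å. Which of the two new bonds has come further in the ethyl step? C2-C3 is further along than C6-C7 at the transition state of the ethyl member.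

Does the C6-C7 distance go along with the barrier?

Among the four members, in two of the four pairs that differ in both, the lower barrier in electronic energy above the separated molecules at ωB97M-V/def2-TZVP//B3LYP-D3(BJ)/def2-SVP in the gas phase goes with the shorter C6-C7 distance at the transition state, in the other two with the longer: the two do not go one way together.

Now the charges.

On the alkene side of the bond C2-C3, in rising order of the charge on C3 at the transition state: the methoxy member, -0.16 e; the chloro member, -0.13 e, and the bromo member, -0.12 e, and the ethyl member, -0.12 e, about the same. In the calculation the atoms of the bond C6-C7 show C6 with a charge of 0.08 e at the transition state of the ethyl member and C7 with a charge of -0.23 e. Beside them stand C6 with a charge of 0.06 e at the transition state of the methoxy member and C7 with a charge of -0.22 e. At the ring atom that carries the varied group, in rising order of the charge on C2 at the transition state: the bromo member, 0.11 e; the chloro member, 0.16 e; the ethyl member, 0.21 e; the methoxy member, 0.38 e.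

Does the charge on C2 go along with the barrier?

Among the four members, in every pair that differs in both, the lower barrier in electronic energy above the separated molecules at ωB97M-V/def2-TZVP//B3LYP-D3(BJ)/def2-SVP in the gas phase goes with the more positive charge on C2 at the transition state.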